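Begin at the reactant end of the path, before any bond has started to change. Here is the step as drawn: `N#C[C:7]1=[C:1](C#N)[C@H:9]2[CH2:5][CH2:11][C@@H:4]1[CH:8]=[C:6]2c1ccc(Cl)cc1>>N#C[c:7]1[c:1](C#N)[cH:9][c:6](-c2ccc(Cl)cc2)[cH:8][cH:4]1.[CH2:5]=[CH2:11]`. The step drawn here, read from left to right, is a retro-Diels-Alder loss of an alkene from a bicyclooctadiene to an arene.

What do you have in front of you on the left? It is a bicyclic skeleton carrying two cyano groups and a chlorophenyl group. Find the two bridgehead carbons, C9 and C4, each with one hydrogen. Three bridges of two carbons run between them, so trace them with me. One bridge runs from C9 through C1 and C7 to C4, with a double bond between C1 and C7. Another runs from C9 through C6 and C8 to C4, with a double bond between C6 and C8. The remaining bridge runs from C9 through C5 and C11 to C4, and it is saturated: C5 and C11 are both methylene carbons.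

Which groups sit on these atoms? C1 and C7 each bear a cyano group. C6 bears the chlorophenyl group, with the chlorine para to the point of attachment. C8 carries a hydrogen and no substituent. So the two bridgeheads have different neighbours: C9 stands next to C1, with its cyano group, and C6, with its chlorophenyl group, whereas C4 stands next to C7, with its cyano group, and C8, with its hydrogen.

Now, which bonds must go? Two bonds break: C9-C5 and C4-C11. Each joins a bridgehead to a methylene carbon of the saturated bridge. Cut those two and that bridge leaves as a unit: C11-C5 rises to a double bond, and the departing molecule is ethene.

What becomes of the ring left behind? C9, C1, C7, C4, C8 and C6 make up a six-membered ring in the reactant, and this ring ends up as the arene. C9-C1, C9-C6, C7-C4 and C4-C8 are single bonds as drawn on the left, and each gains double-bond character. C1-C7 and C8-C6 are double bonds as drawn on the left, and each becomes a bond of the arene ring. The substituents stay where they were: the cyano groups on C7 and C1, the chlorophenyl group on C6, and one hydrogen each on C9, C8 and C4. One molecule goes in, two come out.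

How far have the two breaking bonds come at the saddle point, and where does that place this step among its class?

At B3LYP-D3(BJ)/def2-SVP in the gas phase: electronic energies, counted from the minimum at the reactant end of the path; a bond's progress is the share made of its change in Wiberg bond order between the path's two ends. The barrier comes to 30.9 kcal/mol, the reaction energy to +0.1 kcal/mol. At the saddle point C9-C5 measures 2.10 Å (bond order 0.47) and C4-C11 measures 2.13 Å (bond order 0.44). At the saddle point the two breaking bonds have come 52% of their way on the mean; its class, 43 steps computed alike, has a median of 50%, with eight of ten from 49% to 50%: this step lies over the upper end of that span. These steps split at their median reaction energy, -10.3 kcal/mol: the more downhill half has its saddle points at a median of 49%, the other half at 50%: within a point of each other: in this class the two halves do not part; this step is of the less downhill half. Three classes, computed alike and ordered by their median reaction energies, each with that median and, behind it, the median of how far the bonds have come at its saddle points: a 1,3-dipolar cycloaddition of an azomethine imine to an alkene, 120 steps: -37.5 kcal/mol, 31%; this step's class, 43 steps: -10.3 kcal/mol, 50%; an ester pyrolysis (syn elimination of an acid from a carboxylic or carbonic ester), 54 steps: +9.6 kcal/mol, 53%. A next step of this step's class has one point to allow for around the class's median: eight of ten or more of its steps keep within that.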